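Exam question: for the step `c1c(cc(c(Cl)c1)F)NC(=O)C(=O)NC[C@@H]([N:1](CC)CC)CC(C)C.C[CH2:5][Br:3]>>c1(NC(C(NC[C@H](CC(C)C)[N+:1]([CH2:5]C)(CC)CC)=O)=O)cc(c(cc1)Cl)F.[Br-:3]`, which bonds change, what does the transition state look like, and how large is the barrier?

N1-C5 has to form and C5-Br3 has to break. As drawn, the step is a halide displacement at carbon by a tertiary amine.

N1 is the amine nitrogen of the substrate. It bears two ethyl groups and one stereogenic carbon, and that carbon carries an isobutyl group and a methylene. The methylene is joined to an amide nitrogen, and two adjacent carbonyl groups follow. A second amide nitrogen links those carbonyls to a benzene ring carrying chlorine and fluorine. C5 is the methylene carbon of the bromoethane: it bears a methyl group, two hydrogens and Br3. In the product, N1 bears four carbons and a formal positive charge, and Br3 is a bromide anion.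

Four questions are open. How long are the two bonds at the saddle point, and what are their bond orders? Do N1, C5 and Br3 stand in a straight line there? Which partner gives up charge? How large is the barrier?

For the bonds and charges, Wiberg bond orders and charges were taken from GFN2-xTB. In the calculation the bromoethane has C5-Br3 at 1.95 Å at the reactant end. The optimised saddle structure places N1-C5 at 2.00 Å and C5-Br3 at 2.55 Å at the saddle. Its bonding shows N1-C5 with a bond order of 0.37 and C5-Br3 with a bond order of 0.50. The three reacting atoms make an angle N1-C5-Br3 of 158° at the transition state. The cation has N1-C5 at 1.53 Å at the product end.

Now the charge. The substrate has given up charge at the saddle point, and the bromoethane has taken up charge at the saddle point.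

That leaves the height of the step. For the energy, the scale is gas-phase free energy (298 K, 1 atm, low modes after Grimme), from the two partners' complex, unless said otherwise. Both energies and geometries were produced by a neural network potential named OrbMol v2. For this step the calculation gives a barrier of 37.9 kcal/mol. The barrier comes from a single starting conformer. The potential imitates ωB97M-V/def2-TZVPD.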